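For the step `[CH:3]([C@](C)(CC/C=C(/CC[C@@H](C(C)(C)O)O)C)O)=[CH2:9].[N+:4](#[C:8]C1CCCCC1)[O-:2]>>[N:4]1=[C:8]([CH2:9][C@H:3]([O:2]1)[C@@](C)(O)CC/C=C(\C)CC[C@H](O)C(C)(C)O)C1CCCCC1`, how high does the barrier lie, and how long are C9-C8 and C3-O2 at the saddle?

At first sight of the structures the forecaster judged the cyclohexyl nitrile oxide to be a reactive partner of high energy. The forecaster reasoned that bending its linear carbon-nitrogen-oxygen unit would be the main cost. The forecaster thought the hydroxyl group near C3 could reach the developing negative charge on O2. It expected the large, flexible partners to gain attractive contact at the saddle point as well. The forecaster concluded that these contacts would lower the barrier.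

For the two distances, C9-C8 should be the shorter forming bond, since it would join the terminal methylene to the nitrile carbon. The forecaster expected C3-O2 to be the longer one, since it would involve the substituted carbon and the electronegative oxygen. It reasoned that carbon-oxygen forming distances would exceed carbon-carbon ones in this kind of reaction. It argued that the substitution at C3 would reinforce this. It thought the hydroxyl contact might hold O2 somewhat closer.

In kind, the step is a cycloaddition of a nitrile oxide to a terminal alkene.

The drawn structures give the frame for the answer. In the substrate, the terminal vinyl group, made up of C3 and C9, stands on a carbon that bears a hydroxyl group and a methyl group. A trisubstituted alkene and a diol tail stand further down the chain. In the cyclohexyl nitrile oxide, C8 carries the cyclohexyl ring and is triply bonded to N4, and N4 is bonded to O2. N4 bears a formal positive charge and O2 a formal negative charge. On the product side, C9-C8 and C3-O2 are new bonds, C9-C3 falls to a single bond, and C8-N4 is drawn as a double bond. The product carries a five-membered ring with oxygen and nitrogen as neighbours. The trisubstituted alkene and the diol tail are drawn alike on both sides.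

The energies come next.

OrbMol v2 (a neural network potential) produced the energies and geometries. The potential approximates ωB97M-V/def2-TZVPD. A small network taught on like steps at the potential's target DFT level corrected both geometries and energies.

Gas-phase electronic energy is meant, counted from the separate molecules.

For the overall change the computation shows an energy change of -52.8 kcal/mol between the separated, relaxed molecules of the two sides. The step itself faces a 12.4 kcal/mol barrier. The blind forecast of 10.0 kcal/mol for the barrier proved 2.4 kcal/mol too low. The path started from one initial conformer.

The second part of the question concerns the bonds, and GFN2-xTB yielded the Wiberg bond orders and the charges. Among the bonds whose order changes, the computation yields a C9-C3 bond order of 1.71 at the saddle point, a C8-N4 bond order of 2.11 and an N4-O2 bond order of 1.36.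

The carbon-carbon ring closure has a C9-C8 length of 1.51 Å at the end of the path. The optimised structure of the saddle point has a C9-C8 bond order of 0.26 at the saddle, beside C9-C8 of length 2.17 Å at the saddle. The forecast of 2.25 Å for C9-C8 lay 0.08 Å too long.

The carbon-oxygen ring closure has C3-O2 measuring 1.44 Å at the product end of the path. The computed geometry shows a C3-O2 bond order of 0.18 in the transition state, beside C3-O2 measuring 2.33 Å at the transition state. The guess of 2.42 Å for C3-O2 proved 0.09 Å too long.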